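Let us start with what you can read straight off the two molecules. The first partner is `C[C:4](C)=[C:1](O)[CH3:2]`. Its double bond joins C4 and C1. C4 carries two methyl groups; C1 carries a hydroxyl group and the methyl carbon C2, and H2 is one of the hydrogens on C2. The second partner is `C[C:5](C)=[CH2:3]`, with two methyl groups on C5 and a bare methylene end at C3. The product is `C[C:5](C)([CH3:3])[C:4](C)(C)[C:1](O)=[CH2:2]`.

Which bonds have to change? Compare the two sides. C4-C5 forms, and it joins two carbons that each bear two methyl groups. C3-H2 forms, which turns the methylene end into a methyl group. C2-H2 breaks. C1-C2 rises to a double bond. C4-C1 drops to a single bond. C5-C3 drops to a single bond. Trace the reacting atoms round, C1, C2, H2, C3, C5, C4 and back to C1, and you have counted a ring of six atoms at the transition state.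

That leaves you with questions the drawing cannot settle. Does the path run through an intermediate? Where on the path does the transition state lie? How far has the hydrogen travelled there, and how far has the carbon-carbon bond closed? And how high is the barrier?

Two conventions, then we walk. On the language of bonding, bond orders are Wiberg bond orders in the IAO basis and charges are IAO charges. On the energies, barriers are counted from the complex of the two partners; unless something else is named they are given in electronic energy, in the gas phase, at B3LYP-D3(BJ)/def2-SVP.

Now take the overall shape: the path runs in one stage. Step onto the path from the reactant end and look at where H2 stands between C2 and C3, and at the gap between C4 and C5: at 25% of the stretch of the path in which the bonds change the electronic energy at B3LYP-D3(BJ)/def2-SVP in the gas phase is 29.7 kcal/mol above the complex of the two partners, with C3-H2 at 1.63 Å (bond order 0.19), C4-C5 at 2.51 Å (0.15), C2-H2 at 1.18 Å (0.73).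

Where is the top? In the calculation, the transition state lies at 35% of the stretch of the path in which the bonds change. By another yardstick, judged by how far the bond changes have come, the transition state is central. What about the two bonds to hydrogen there? The computed bond orders say that C2-H2 and C3-H2 are about equally far along at the transition state. And the carbon-carbon bond? Here at the transition state, C3-H2 is further along than C4-C5.

You can also ask of each bond by itself where it passes its midpoint. For the hydrogen's old bond, C2-H2 reaches half of its change at 33% of the stretch of the path in which the bonds change. For its new bond, C3-H2 reaches half of its change at 34% of that stretch. For the link between the two partners, C4-C5 reaches half of its change at 44% of that stretch.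

Move on toward the product end and put the same things to the molecule again, the position of H2 and the distance between the two dimethyl-bearing carbons: at 75% of the stretch of the path in which the bonds change the electronic energy at B3LYP-D3(BJ)/def2-SVP in the gas phase is 18.3 kcal/mol above the complex of the two partners, with C3-H2 at 1.11 Å (bond order 0.89), C4-C5 at 2.09 Å (0.71), C2-H2 at 1.96 Å (0.06).

How high is the top itself? The path's own saddle point stands for a barrier of 37.0 kcal/mol in electronic energy above the complex of the two partners at B3LYP-D3(BJ)/def2-SVP in the gas phase. On the same geometries, the second method yields a barrier of 44.1 kcal/mol in electronic energy above the complex of the two partners at ωB97M-V/def2-TZVP//B3LYP-D3(BJ)/def2-SVP in the gas phase.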